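`C[C:3]1=[CH:11][CH2:4][C:6](c2ccco2)=[CH:5][CH2:1]1`

Bonds to make and break: H4-H1 forms, while H4-C4 and C1-H1 break, in `C[C:3]1=[CH:11][CH2:4][C:6](c2ccco2)=[CH:5][CH2:1]1>>C[c:3]1[cH:11][cH:4][c:6](-c2ccco2)[cH:5][cH:1]1.[H][H]`. The step drawn here, read from left to right, is a loss of dihydrogen from a cyclohexa-1,4-diene to an arene. The reactant has a six-membered carbon ring, running C3, C11, C4, C6, C5, C1 and back to C3, with C11-C3 and C5-C6 drawn as its two double bonds. C4 and C1 are the two methylene carbons and stand opposite each other across the ring. Hydrogen is all they carry. Their ring neighbours are the doubly bonded carbons: C11 and C6 for C4, C3 and C5 for C1. C3 bears a methyl group; C6 bears a furan ring, joined through the furan carbon next to the oxygen. H4 leaves C4, H1 leaves C1, and the pair forms the dihydrogen on the right. The other product is a benzene ring with the methyl group on C3 and the furan ring on C6. C4-C11, C4-C6, C3-C1 and C1-C5, drawn single on the left, gain double-bond character in that benzene ring. All barriers rest on electronic energies from B3LYP-D3(BJ)/def2-SVP; a barrier is counted from the reactant at its lowest located minimum; every structure stays as optimised in the gas phase; a solvent model changes the energy alone. The barrier of this step is 48.1 kcal/mol in the gas phase, 47.7 kcal/mol in a conductor-like polarizable continuum model of acetonitrile: a change of -0.4 kcal/mol. Across the 117 steps counted in this class, the shift of the barrier has -0.3 kcal/mol as its median and -0.5 kcal/mol to -0.1 kcal/mol as the span of eight in ten; this step, itself counted, lies within that span. As for a further step of this class, the barrier in the gas phase less 0.3 kcal/mol serves as the estimate of the one in the conductor-like model of acetonitrile; the margin that goes with the estimate is 0.2 kcal/mol, the span's greatest distance from the median; the margin tells how well the one medium's barrier can stand in for the other's, nothing on the continuum model's accuracy; the margin of this class is larger than half of its median shift (0.2 kcal/mol against 0.3 kcal/mol): in eight of ten counted steps the barrier shifts the same way, by -0.5 kcal/mol at one end and -0.1 kcal/mol at the other. On the present step 48.1 kcal/mol less 0.3 kcal/mol comes out at 47.8 kcal/mol; computed in the conductor-like model of acetonitrile, the barrier is 47.7 kcal/mol; the gap, 0.1 kcal/mol, lies inside the margin; with nothing taken off the gap would be 0.4 kcal/mol.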